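Start with what the drawing can vouch for, and nothing beyond it: `C[C:8]1=[C:5](c2c(F)c(F)c(F)c(F)c2F)[O:10][C:7](=[O:2])[C:1]1=[O:9]>>C[C:8]([C:5](c1c(F)c(F)c(F)c(F)c1F)=[O:10])=[C:1]=[O:9].[C-:7]#[O+:2]`. The reactant holds a five-membered ring of C8, C5, O10, C7 and C1. C8 carries a methyl group and C5 a pentafluorophenyl group. C1 and C7 stand next to each other, each with a carbonyl oxygen outside the ring, O9 on C1 and O2 on C7. What must change? Two ring bonds break, O10-C7 and C7-C1, and both belong to C7, which keeps O2 and ends up in a separate molecule. On the other side of the drawing, O10-C5 rises to a double bond, C8-C5 drops to a single bond, C1-C8 rises to a double bond, and C7-O2 rises to a triple bond. The step drawn here, read from left to right, is a loss of carbon monoxide from a furan-2,3-dione to an alpha-oxoketene.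

The saddle point and the minima on both sides were optimised at B3LYP-D3(BJ)/def2-SVP, and every other level here is a single point on those geometries. That leaves questions open. How high is the barrier for this step? And how many kilocalories of any quoted barrier depend on the level at which it is quoted? Each level has to be asked in turn. Energies are given in electronic energy at B3LYP-D3(BJ)/def2-SVP in the gas phase, unless something else is named, and a barrier is counted from the reactant at its lowest located minimum.

Take the shifts before the barriers themselves, beginning with a change of basis set alone: going from B3LYP-D3(BJ)/def2-SVP to B3LYP-D3(BJ)/def2-TZVP//B3LYP-D3(BJ)/def2-SVP, in electronic energy in the gas phase, lowers the barrier, counted from the reactant at its lowest located minimum, by 4.0 kcal/mol. Now a level with another functional on that basis set: going from B3LYP-D3(BJ)/def2-SVP to M06-2X/def2-TZVP//B3LYP-D3(BJ)/def2-SVP, in electronic energy in the gas phase, moves the barrier, counted from the reactant at its lowest located minimum, by 0.3 kcal/mol, which counts as about the same. A third functional on that basis set has to be asked as well: going from B3LYP-D3(BJ)/def2-SVP to ωB97X-D/def2-TZVP//B3LYP-D3(BJ)/def2-SVP, in electronic energy in the gas phase, moves the barrier, counted from the reactant at its lowest located minimum, by 1.0 kcal/mol, which counts as about the same. One level remains, back on the basis set of the geometry and with a fourth functional: going from B3LYP-D3(BJ)/def2-SVP to PBE0-D3(BJ)/def2-SVP//B3LYP-D3(BJ)/def2-SVP, in electronic energy in the gas phase, raises the barrier, counted from the reactant at its lowest located minimum, by 6.7 kcal/mol.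

What, then, does each barrier come to? The starting point is a barrier in electronic energy above the reactant at its lowest located minimum at B3LYP-D3(BJ)/def2-SVP in the gas phase that comes to 31.4 kcal/mol. The change of basis set leaves a barrier in electronic energy above the reactant at its lowest located minimum at B3LYP-D3(BJ)/def2-TZVP//B3LYP-D3(BJ)/def2-SVP in the gas phase that comes to 27.4 kcal/mol. The second functional gives a barrier in electronic energy above the reactant at its lowest located minimum at M06-2X/def2-TZVP//B3LYP-D3(BJ)/def2-SVP in the gas phase that comes to 31.7 kcal/mol. Next stands a barrier in electronic energy above the reactant at its lowest located minimum at ωB97X-D/def2-TZVP//B3LYP-D3(BJ)/def2-SVP in the gas phase that comes to 32.4 kcal/mol. The last of the levels has a barrier in electronic energy above the reactant at its lowest located minimum at PBE0-D3(BJ)/def2-SVP//B3LYP-D3(BJ)/def2-SVP in the gas phase that comes to 38.1 kcal/mol.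

A barrier says nothing about the two ends of the step, and those need numbers of their own. How does the ring compare in energy with the two molecules on the right of the drawing? The calculation starts from a 22.6 kcal/mol reaction energy in electronic energy between the separate, relaxed molecules of the two sides at B3LYP-D3(BJ)/def2-SVP in the gas phase. In the same order of levels, next comes a 14.8 kcal/mol reaction energy in electronic energy between the separate, relaxed molecules of the two sides at B3LYP-D3(BJ)/def2-TZVP//B3LYP-D3(BJ)/def2-SVP in the gas phase. Then there is a 15.1 kcal/mol reaction energy in electronic energy between the separate, relaxed molecules of the two sides at M06-2X/def2-TZVP//B3LYP-D3(BJ)/def2-SVP in the gas phase. The third of the single points on that basis set has a 16.8 kcal/mol reaction energy in electronic energy between the separate, relaxed molecules of the two sides at ωB97X-D/def2-TZVP//B3LYP-D3(BJ)/def2-SVP in the gas phase. The remaining level gives a 30.6 kcal/mol reaction energy in electronic energy between the separate, relaxed molecules of the two sides at PBE0-D3(BJ)/def2-SVP//B3LYP-D3(BJ)/def2-SVP in the gas phase.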